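In `N[C:4](N)([C-:2]=[NH2+:1])[C:3](=O)O>>N[C:4](N)=[C:2]([C:3](=O)O)[NH2:1]`, the bond to be made is C3-C2 and the bond to be broken is C3-C4. The steps classed with this one are steps that start from one molecule, taken from a public data set and computed anew; they share one pattern of bonds with it: a carbon-carbon bond forms, a carbon-carbon bond breaks, a carbon-carbon single bond becomes a double bond and a carbon-nitrogen double bond becomes a single bond. In the steps of one class the same bonds change and the same ones share an atom; the members have at most 10 non-hydrogen atoms. The reactant is neutral overall and carries two formal charges on neighbouring atoms, a negative charge on C2 and a positive charge on N1, with a double bond between these two atoms. N1 bears two hydrogens, and C2 bears none. C4 has four substituents: two amino groups, C2, and C3, the carbon of a carboxylic acid group that also carries a carbonyl oxygen and a hydroxyl group. C2 and C3 have C4 as their common neighbour in the reactant, so the new bond joins two atoms that are one atom apart. The carboxylic acid group changes its carbon, passing from C4 to the adjacent C2 and staying attached through C3. At the saddle point, C2, C3 and C4 form a three-membered ring, with N1 outside it. C2-N1 drops to a single bond and C2-C4 rises to a double bond. The product has no formal charges. Its new carbon-carbon double bond joins C2, which now bears the amino nitrogen N1 and the carboxylic acid carbon C3, to C4, which now bears the two amino groups as its only substituents. Geometries from B3LYP-D3(BJ)/def2-SVP; on them electronic energies in the gas phase, barriers from the minimum at the reactant end of the path. This step's barrier is 17.1 kcal/mol at B3LYP-D3(BJ)/def2-SVP and 21.0 kcal/mol at ωB97M-V/def2-TZVP: it moves by +3.9 kcal/mol. For that change the class's median is +3.5 kcal/mol over 137 steps computed alike; eight of ten lie between +1.8 kcal/mol and +5.4 kcal/mol; this step lies inside that span. Take the barrier at B3LYP-D3(BJ)/def2-SVP of a next step computed alike and add the median of its class; the barrier at ωB97M-V/def2-TZVP should lie within 1.9 kcal/mol of that: in the class itself that held for eight of ten or more of the steps. Taken as it is, this step's barrier at B3LYP-D3(BJ)/def2-SVP misses the one at ωB97M-V/def2-TZVP by 3.9 kcal/mol; once the median is added the distance is 0.4 kcal/mol (the sum: 20.6 kcal/mol): within the allowance. This step is itself among the 137 steps counted.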